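Notes to self on this one. The forecaster could see the structures, the bonds that change, the level and the medium. It could see no number of the calculation, so every length and height it named came from reasoning alone.

Here is what it had in front of it: `C[C@H:1](O)[C@@H:2](O)[C@H:4](C)[O:5]N>>C[C@H:1](O)[C@H:4](C)[C@@H:2](O)[O:5]N`. Reading along the chain of the reactant, C1 carries a methyl group and a hydroxyl group and is bonded to C2. C2 carries a hydroxyl group and is bonded to C4. C4 carries a methyl group and O5, and O5 carries an amino group. In the product C1 is bonded to C4 and O5 is bonded to C2, while C2 and C4 are still bonded to each other. So C2-C1 breaks and C4-O5 breaks; C4-C1 forms and C2-O5 forms. At the transition state the reacting atoms make a ring of four atoms: C1, C2, C4 and O5. The drawn molecule has no carbonyl group, no formal charge and no double bond.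

The forecaster reasoned that an exchange of this kind across a saturated bond would be forbidden in the orbital sense and that the barrier would have to pay for it. The forecaster reasoned that the step would trade one carbon-carbon and one carbon-oxygen bond for another pair of the same kinds, and it concluded that the saddle point should sit roughly midway. Breaking and forming should then have reached a similar degree there. The forecaster assumed that the breaking carbon-carbon bond would be stretched in the way usual for a four-centre migration. The forecaster expected the forming C2-O5 to be somewhat shorter than the breaking C2-C1 given its shorter equilibrium distance and the oxygen bridging the two carbons. Both bonds should still be partial at that point.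

Now the computed geometry, starting from the bonds that have to go. The optimised reactant has C2-C1 measuring 1.55 Å at the reactant end of the path and C4-O5 measuring 1.42 Å. Those are the baselines for the stretch.

On the breaking carbon-carbon bond, the saddle point has C2-C1 measuring 2.26 Å at the transition state. The forecast of 2.15 Å for C2-C1 was 0.11 Å too short, which counts as a hit.

Next comes the new bond to oxygen on the same carbon, where the optimised structure has C2-O5 measuring 2.22 Å. The forecast of 2.02 Å for C2-O5 was 0.20 Å too short.

That leaves the other two sides of the ring. Here the calculation has C4-C1 measuring 2.27 Å and C4-O5 measuring 2.25 Å. At the other end of the path stand C4-C1 measuring 1.55 Å at the product end of the path and C2-O5 measuring 1.41 Å.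

So much for geometry; the height comes next. Barriers are counted from the minimum at the reactant end of the path; unless something else is named they are given in electronic energy, in the gas phase, at M06-2X/def2-TZVP//B3LYP-D3(BJ)/def2-SVP. For the step as a whole the computed figure is a reaction energy of -9.4 kcal/mol in electronic energy between the minima at the two ends of the path at M06-2X/def2-TZVP//B3LYP-D3(BJ)/def2-SVP in the gas phase. The climb to the saddle point is a barrier in electronic energy above the minimum at the reactant end of the path at M06-2X/def2-TZVP//B3LYP-D3(BJ)/def2-SVP in the gas phase that comes to 99.0 kcal/mol. The blind forecast of 48.0 kcal/mol for the barrier in electronic energy above the minimum at the reactant end of the path at M06-2X/def2-TZVP//B3LYP-D3(BJ)/def2-SVP in the gas phase was 51.0 kcal/mol too low.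

The remaining question is how far each bond has travelled at the saddle point. The charges are IAO charges and the bond orders are of Wiberg's kind, in the IAO basis, at B3LYP-D3(BJ)/def2-SVP. For the two breaking bonds, the bond order of C4-O5 at the transition state, 0.20, is smaller than that of C2-C1, 0.26. For the two forming bonds, the bond order of C4-C1 at the transition state, 0.28, is larger than that of C2-O5, 0.16.

Two atoms of the ring are worth a look as well. For the oxygen, the calculation sets a charge of -0.34 e on O5 at the reactant end of the path beside a charge of -0.58 e on O5 at the transition state. For the carbon that receives it, the pair is a charge of 0.07 e on C2 at the reactant end of the path and a charge of 0.22 e on C2 at the transition state.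

Back to the bonds, each against its end point. C2-C1 has covered 74% of the way to its product bond order, and C4-O5 has covered 81% of the way to its product bond order. On the new bonds, C4-C1 has covered 28% of the way to its product bond order, and C2-O5 has covered 14% of the way to its product bond order. C4-O5 is further along than C2-O5 at the transition state, and at the transition state, C2-C1 is further along than C4-C1. So breaking has run ahead of forming, whereas the forecaster expected the two to have reached a similar degree. On average the four forming and breaking bonds stand at 49% of their change in bond order at the transition state. The blind forecast that the transition state would be central holds: the transition state is central.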